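Could you take me through this step: `[c:1]1([nH:7]c2CCCCc2c(Cc2cc(C)cc(C)c2)c1N(C)C)=[O:2].[OH2:4]>>C1Cc2c([n:7][c:1]([OH:2])c(N(C)C)c2Cc2cc(C)cc(c2)C)CC1.[OH2:4]`?

Begin with the bonds that change, read off the labels. O2-H4 and H7-O4 form, and N7-H7 and H4-O4 break. C1-O2 drops to a single bond. On the left, H7 sits on the ring nitrogen N7, C1 is the neighbouring ring carbon and carries O2, O4 is the oxygen of the water, and H4 is one of its hydrogens. On the right, O2 carries the former H4 and O4 carries the former H7.

In kind, the step is a proton shift from a nitrogen to the oxygen of the carbonyl group beside it, with water carrying the proton.

What stands around these atoms? The substrate holds two fused six-membered rings. N7 and C1 are neighbours in one of them. The ring carbon on the other side of C1 carries a dimethylamino group, and the carbon beyond it carries a benzyl group whose aryl ring bears two methyl groups. The other ring holds four methylene groups.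

Now the questions that the drawings leave open. At the saddle point, how long are the bonds that form and break? Which hydrogen stands closer to its new oxygen?

For comparison, the structure on the left has an N7-H7 separation of 1.02 Å at the path's start and H4-O4 measuring 0.98 Å at the path's start. The saddle point shows O2-H4 at 1.14 Å and H7-O4 at 1.29 Å and N7-H7 at 1.22 Å and H4-O4 at 1.30 Å. Of the new bonds, H7-O4 at the transition state, 1.29 Å, is longer than O2-H4, 1.14 Å. The structure on the right has O2-H4 of length 0.98 Å at the product end and H7-O4 measuring 0.98 Å at the path's product end.

One convention here: bond orders are Wiberg's, computed with GFN2-xTB. How far has each bond changed? For the bonds that form, the saddle point has a bond order of 0.51 for O2-H4 at the saddle and a bond order of 0.39 for H7-O4. For the bonds that break, it has a bond order of 0.50 for N7-H7 and a bond order of 0.34 for H4-O4. The same structure has a bond order of 1.28 for C1-O2.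

Now the energy: how high does the barrier lie, and where does the step come out?

The origin of both energies and geometries is OrbMol v2 (a neural network potential). The potential imitates ωB97M-V with def2-TZVPD. A small network taught on similar steps at the potential's target DFT level corrected the electronic energies. Here, gas-phase electronic energy is meant, measured from the two partners' complex. The step carries an activation barrier of 15.5 kcal/mol. Next comes an energy change of 2.3 kcal/mol from start to end of the path, the products lying together as one complex. Only one starting conformer and arrangement of the partners was followed. Electronic energies include no zero-point energy, while a hydrogen moves in this step.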